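The first look goes to the structures: `C[C@H:2]1[CH:7]=[C:4](C2CCC2)[CH2:3][C:8](=O)[O:6]1>>C/[CH:2]=[CH:7]/[C:4](C1CCC1)=[CH2:3].O=[C:8]=[O:6]`. As drawn, from left to right, this step is a retro-hetero-Diels-Alder loss of carbon dioxide from a 3,6-dihydro-2-pyranone to a diene. The forecaster thought that C2-O6 and C3-C8 would be cleaved in one event, and it reasoned that six electrons would move around the ring.

What does the drawing itself offer? The ring has six atoms: C2, C7, C4, C3, C8 and O6. C2 bears the methyl group, C4 bears the cyclobutyl group, C3 is a methylene, and C8 is the carbonyl carbon. C2-O6 and C3-C8 are the two bonds that break. C3-C4 rises to a double bond, C4-C7 drops to a single bond, and C7-C2 rises to a double bond. C8 leaves with both oxygens, and O6-C8 rises to a double bond.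

The forecaster reasoned that the two breaking bonds would differ. The carbon-oxygen bond should be polarized, with its negative end on oxygen. C2 should gain cationic character as that bond stretches, and the methyl group and the developing allylic conjugation should stabilize it. The forecaster judged C3-C8 to be the stiffer bond, and it argued that C3 would gain no special stabilization. On the cost, the forecaster reasoned that an intact ester and a carbon-carbon sigma bond would have to be broken, and it argued that only the conjugated diene and the very stable carbon dioxide would compensate. The methyl on C2 and the cyclobutyl on C4 should lower the barrier relative to the bare ring. The forecaster concluded with a figure for the barrier and a length for each of the two bonds. The forecaster judged the saddle point central, and it expected both bonds to be partly broken and the diene only partly formed.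

Each of these claims needs a number of its own. What has to be known before any stretching can be judged? The starting lengths of the two bonds come first. The calculation has C3-C8 measuring 1.52 Å at the reactant end of the path, and next to it C2-O6 measuring 1.44 Å.

How far has the carbon-carbon bond moved at the top of the path? The optimised structure has C3-C8 measuring 1.71 Å at the transition state. The forecast of 2.30 Å for C3-C8 is 0.59 Å longer than the calculated value. The carbon-oxygen bond needs the same check. The same structure has C2-O6 measuring 2.24 Å. The forecast of 2.10 Å for C2-O6 is 0.14 Å shorter than the calculated value and counts as a hit.

What kind of point is this geometry? It carries a single imaginary frequency of 348i cm-1. Which bonds take part in that motion? C3-C8 makes up 45% of the stretching of the two breaking bonds in the imaginary mode, and C2-O6 makes up 55% of the stretching of the two breaking bonds in the imaginary mode.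

Next, what does the climb cost? Barriers are counted from the minimum at the reactant end of the path; unless something else is named they are given in electronic energy, in the gas phase, at B3LYP-D3(BJ)/def2-SVP. For the step as a whole the calculation gives a reaction energy of 1.0 kcal/mol in electronic energy between the minima at the two ends of the path at B3LYP-D3(BJ)/def2-SVP in the gas phase. For the climb itself it finds a 32.9 kcal/mol barrier in electronic energy above the minimum at the reactant end of the path at B3LYP-D3(BJ)/def2-SVP in the gas phase. The blind forecast of 40.0 kcal/mol for the barrier in electronic energy above the minimum at the reactant end of the path at B3LYP-D3(BJ)/def2-SVP in the gas phase lies 7.1 kcal/mol over the calculated value.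

How far has each bond changed its character? Bond orders are Wiberg bond orders in the IAO basis and charges are IAO charges. The two bonds that break carry a bond order of 0.68 for C3-C8 at the transition state and a bond order of 0.25 for C2-O6. Along the chain of the diene stand a bond order of 1.22 for C3-C4, a bond order of 1.46 for C7-C2 and a bond order of 1.41 for C4-C7. The departing carbon dioxide unit shows a bond order of 1.49 for O6-C8.

How much of the road does that make? C3-C8 has covered 30% of the way to its product bond order, and C2-O6 has covered 73% of the way to its product bond order. Along the path C3-C8 lags behind C2-O6. The two breaking bonds have made 51% of their change in bond order on average at the transition state, with a synchronicity of 0.58 at the transition state. How many stages does the path have? The path has a single stage. The blind forecast that the transition state would be central holds: the saddle point is central.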